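`CC(C)(C)/[CH:5]=[CH:1]/[CH2:4][SiH:7](C)C>>CC(C)(C)[C@H:5]([SiH:7](C)C)[CH:1]=[CH2:4]`

`C[SiH:7](C)[CH2:4]/[CH:1]=[CH:5]/c1cc(F)cc(F)c1>>C[SiH:7](C)[C@H:5](c1cc(F)cc(F)c1)[CH:1]=[CH2:4]`

One class holds both reactions shown: taken from left to right as drawn, either one is a 1,3-silyl shift of an allylsilane.

One group is all that differs between the two structures: the tert-butyl member carries a tert-butyl group where the 3,5-difluorophenyl member carries a 3,5-difluorophenyl ring. On the left-hand side of each reaction stands an open-chain allylsilane. Its dimethylsilyl group, Si7 with one hydrogen and two methyl groups, is attached to the methylene carbon C4; C4 is joined to C1, and C1 is joined by a double bond to C5. On the right-hand side stands the isomer with silicon at the other end of the three-carbon unit: Si7 is bonded to C5, and C1 and C4 make up a terminal alkene. The bond changes are the same in both reactions. Si7-C5 is a new bond, and Si7-C4 is lost. C1-C5 drops to a single bond, and C4-C1 rises to a double bond. The changed group is attached to C5 on both sides, so it sits on an atom whose bonds change. On the left-hand side C5 is an alkene carbon bearing the group and one hydrogen. On the right-hand side C5 bears the group, one hydrogen, Si7 and C1.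

Both reaction energies are defined alike: the difference between the reactant and the product, each at its lowest located minimum, with the left-hand side subtracted; a difference of 1.0 kcal/mol or less is too close to call; above that, the lower reaction energy is the more negative or less positive one; the same structures, those optimised at B3LYP-D3(BJ)/def2-SVP, are used at both levels; the four reaction energies are electronic energies, computed for the gas phase. At B3LYP-D3(BJ)/def2-SVP the reaction energy of the tert-butyl member is 4.2 kcal/mol and that of the 3,5-difluorophenyl member 5.3 kcal/mol; the tert-butyl member's reaction energy is the lower of the two, by 1.1 kcal/mol. Taken at B3LYP-D3(BJ)/def2-TZVP, the reaction energy is 4.5 kcal/mol in the tert-butyl member's case and 4.9 kcal/mol in the 3,5-difluorophenyl member's; with a difference of 0.4 kcal/mol no lower member is named. Run the 3,5-difluorophenyl member's reaction forwards and the tert-butyl member's backwards, on paper: the energy of that exchange is the 3,5-difluorophenyl member's reaction energy less the tert-butyl member's. On going from B3LYP-D3(BJ)/def2-SVP to B3LYP-D3(BJ)/def2-TZVP the reaction energy of the tert-butyl member shifts by +0.3 kcal/mol, the one of the 3,5-difluorophenyl member by -0.4 kcal/mol; with its sign, the difference is +1.1 kcal/mol before and +0.4 kcal/mol after the change, 0.7 kcal/mol apart. The count for this class covers 257 pairs built from 198 reactions: signs aside, the median is 0.5 kcal/mol for a reaction energy's shift and 0.4 kcal/mol for a difference's change, and 0.8 kcal/mol bounds the change in eight pairs out of ten; for the 145 pairs that can be ranked at B3LYP-D3(BJ)/def2-SVP, the ranking at B3LYP-D3(BJ)/def2-TZVP is the same in 117, reversed in none and too close to call in 28; the pairs counted for the class include this pair. On a further pair from this class, no correction is applied: the difference at B3LYP-D3(BJ)/def2-SVP is taken over at B3LYP-D3(BJ)/def2-TZVP, and eight times out of ten that misses by 0.8 kcal/mol or less; of the 145 ranked pairs the ranking survives in 117; single reaction energies are shifted more, but less than twice as much: 0.5 kcal/mol against 0.4 kcal/mol in the median; the 0.8 kcal/mol reflects how the differences scatter, not how accurate either level is. Carried over unchanged, this pair's difference would be off by 0.7 kcal/mol, within the 0.8 kcal/mol allowed; the ranking that can be given at B3LYP-D3(BJ)/def2-SVP, with the tert-butyl member lower, is too close to call at B3LYP-D3(BJ)/def2-TZVP.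

How often such an estimate holds was counted on some computed cases of the class; for further cases it may hold less often.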